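In `O=[N+]([O-])c1cc[nH:2]c(=[S:8])c1.[OH2:4]>>O=[N+]([O-])c1cc[n:2]c([SH:8])c1.[OH2:4]`, the ring atom N2 bears H2, the ring carbon beside it bears S8 by a double bond, and a nitro group stands on the ring, with one ring carbon between its own ring carbon and the carbon bearing S8. Partner A is `O=[N+]([O-])c1cc[nH:2]c(=[S:8])c1`, which bears H2, N2 and S8, and partner B is `[OH2:4]`, which bears H4 and O4. On the right-hand side, N2 bears no hydrogen, S8 bears the former H4 and O4 bears the former H2. H2-O4 and S8-H4 form; H2-N2 and O4-H4 break. As drawn, from left to right, this step is a tautomerisation by a 1,3-proton shift over one relay molecule. Two questions are open from the drawing. How do the four bonds stand against one another at the saddle point? Does the bond from H2 to N2 give way as the bond from H2 to O4 builds?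

The path has a single stage. The optimised saddle point has 1.05 Å for H2-O4 and 1.67 Å for S8-H4 and 1.57 Å for H2-N2 and 1.21 Å for O4-H4 at the transition state. The two breaking bonds start from H2-N2 at 1.04 Å at the reactant end of the path and O4-H4 at 0.98 Å. The two forming bonds end at H2-O4 at 0.99 Å at the product end of the path and S8-H4 at 1.36 Å. The charges are IAO charges and the bond orders are of Wiberg's kind, in the IAO basis, at B3LYP-D3(BJ)/ma-def2-SVP (with p functions on hydrogen). How far has each bond come? For the hydrogen H2, H2-N2 stands at 81% of its change in bond order at the transition state, and H2-O4 stands at 79% of its change in bond order. Along the path H2-O4 and H2-N2 change together. For the hydrogen H4, O4-H4 stands at 46% of its change in bond order at the transition state, and S8-H4 stands at 47% of its change in bond order. Across the two transfers, H2-N2 is further along than O4-H4 at the transition state, and at the transition state, H2-O4 is further along than S8-H4. Where does this place the saddle point on the path? On average the four forming and breaking bonds stand at 63% of their change in bond order at the transition state, and the saddle point is late.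

Which partner gives electrons on the way there? Partner B has given up 0.06 e of charge at the transition state, and partner A has taken up 0.06 e of charge at the transition state. On the orbital side, the gap from the HOMO of partner A to the LUMO of partner B at B3LYP-D3(BJ)/ma-def2-SVP (with p functions on hydrogen), 7.6 eV, is larger than the gap from the HOMO of partner B to the LUMO of partner A at B3LYP-D3(BJ)/ma-def2-SVP (with p functions on hydrogen), 5.2 eV.

What remains are the energies. Read every energy as free energy (harmonic, 1 atm) at ωB97M-V/def2-TZVP on geometries from B3LYP-D3(BJ)/ma-def2-SVP (with p functions on hydrogen) in a conductor-like polarizable continuum model of water unless the sentence names something else, and every barrier as measured from the complex of the two partners; the geometries were optimised in that medium too. What does it cost to bend each partner into its shape at the saddle point? In the calculation, the electronic distortion energy of partner A at B3LYP-D3(BJ)/ma-def2-SVP (with p functions on hydrogen) in a conductor-like polarizable continuum model of water, 58.2 kcal/mol, is larger than that of partner B, 21.0 kcal/mol. Against that cost stands an electronic interaction energy of -68.9 kcal/mol between the two distorted partners at the transition state at B3LYP-D3(BJ)/ma-def2-SVP (with p functions on hydrogen) in a conductor-like polarizable continuum model of water. How high is the step? The calculation gives a barrier of 14.3 kcal/mol at ωB97M-V/def2-TZVP//B3LYP-D3(BJ)/ma-def2-SVP (with p functions on hydrogen) in a conductor-like polarizable continuum model of water, in free energy (harmonic, 1 atm), above the complex of the two partners. Where does the step end? Computed for it is a 3.8 kcal/mol reaction energy at ωB97M-V/def2-TZVP//B3LYP-D3(BJ)/ma-def2-SVP (with p functions on hydrogen) in a conductor-like polarizable continuum model of water, in free energy (harmonic, 1 atm), between the minima at the two ends of the path.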